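Read from the drawing, `CCCOC(=O)[N:3]=[S@@:7](C)[CH2:9][CH3:5]>>CCCOC(=O)[NH:3][S:7]C.[CH2:9]=[CH2:5]` places a propoxycarbonyl group on N3 and, across a double bond from that nitrogen, a sulfur S7 bearing a methyl group and an ethyl group; the methylene carbon of the ethyl group, C9, is bonded to S7, and its terminal carbon, C5, carries H5. As drawn, from left to right, this step is a syn elimination of a sulfilimine over five centres, the nitrogen taking the beta hydrogen, giving an alkene and a sulfenamide. The reactant `CCCOC(=O)[N:3]=[S@@:7](C)[CH2:9][CH3:5]` is a single molecule, a sulfilimine in which S7 is a stereocentre of defined configuration and N3 bears no hydrogen. Two molecules stand on the product side. The sulfenamide `CCCOC(=O)[NH:3][S:7]C` has N3 bonded to the carbonyl carbon of the propoxycarbonyl group, to S7 and to the former H5, while S7 has the methyl group as its other partner and carries no stereo mark. The other molecule, ethene `[CH2:9]=[CH2:5]`, consists of C5 and C9 with their remaining hydrogens. H5-N3 is the new bond. H5-C5 breaks, and C9-S7 breaks. C5-C9, single in the reactant, rises to a double bond. C5 carries three hydrogens in the reactant, H5 among them, and two in ethene. The link between nitrogen and sulfur is drawn double in the reactant and single in the sulfenamide. The two levels differ in how the energy is computed, not in the structures: the geometries are those of B3LYP-D3(BJ)/def2-SVP; each reaction energy is taken between the separate, relaxed molecules of the two sides; electronic energies in the gas phase are used throughout. For this step the calculation gives a reaction energy of -12.4 kcal/mol at B3LYP/def2-SVP and of -5.7 kcal/mol at B3LYP-D3(BJ)/def2-SVP, a shift of +6.7 kcal/mol. Within the class, over 95 counted steps, the shift has a median of +6.2 kcal/mol, eight of ten from +5.5 kcal/mol to +9.0 kcal/mol; among those counted, this step lies inside that span. For a further step in this class, the estimate of the reaction energy at B3LYP-D3(BJ)/def2-SVP is the value at B3LYP/def2-SVP plus 6.2 kcal/mol; 2.8 kcal/mol is the margin (how far that span reaches from its median); the margin tells how well the one level can stand in for the other in this class, not how accurate either is. Applied to this step, the rule turns -12.4 kcal/mol into -6.2 kcal/mol (plus 6.2 kcal/mol); the value computed at B3LYP-D3(BJ)/def2-SVP is -5.7 kcal/mol, a gap of 0.5 kcal/mol, inside the margin; taken over unchanged, the value at B3LYP/def2-SVP would lie 6.7 kcal/mol from the one at B3LYP-D3(BJ)/def2-SVP.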